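One bond has to be made in `CO[C:7](=[CH2:4])[CH-:3][N+:9](C1CCC1)=[CH2:5]>>CO[C:7]1=[CH:3][N:9](C2CCC2)[CH2:5][CH2:4]1`: C5-C4. As drawn, C3-C7 rises to a double bond, N9-C5 drops to a single bond and C7-C4 drops to a single bond. The reactant carries a positive charge on N9 and a negative charge on C3, and the product carries no formal charges. C7 bears the methoxy group and N9 bears the cyclobutyl group on both sides of the arrow. In the product, C7, C3, N9, C5 and C4 make up a five-membered ring. The step drawn here, read from left to right, is a 1,5-electrocyclisation of a C-vinyl azomethine ylide.

How high is the barrier to making C5-C4, what reaction energy goes with it, and how far do these numbers differ from level to level? The saddle point and the minima on both sides were optimised at B3LYP-D3(BJ)/def2-SVP in the gas phase, and every other level here is a single point on those geometries. Here the level is B3LYP-D3(BJ)/def2-SVP in the gas phase, energies are told in electronic energy and a barrier is measured from the reactant at its lowest located minimum, save where something else is named. For the making of C5-C4 the calculation arrives at a barrier that comes to 12.5 kcal/mol above the reactant at its lowest located minimum, in electronic energy at B3LYP-D3(BJ)/def2-SVP in the gas phase. Between the two ends of the step lies a reaction energy of -35.8 kcal/mol between the reactant and the product, each at its lowest located minimum, in electronic energy at B3LYP-D3(BJ)/def2-SVP in the gas phase.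

The first single point shares its basis set with the optimisation and yields a barrier that comes to 13.2 kcal/mol above the reactant at its lowest located minimum, in electronic energy at B3LYP/def2-SVP//B3LYP-D3(BJ)/def2-SVP in the gas phase. The same single point delivers a reaction energy of -35.8 kcal/mol between the reactant and the product, each at its lowest located minimum, in electronic energy at B3LYP/def2-SVP//B3LYP-D3(BJ)/def2-SVP in the gas phase. Set against B3LYP-D3(BJ)/def2-SVP, B3LYP/def2-SVP//B3LYP-D3(BJ)/def2-SVP moves the barrier, counted from the reactant at its lowest located minimum, by 0.7 kcal/mol: the two values count as about the same; both barriers are in electronic energy in the gas phase.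

The second single point changes the basis set alone and arrives at a barrier that comes to 11.4 kcal/mol above the reactant at its lowest located minimum, in electronic energy at B3LYP-D3(BJ)/6-31G(d)//B3LYP-D3(BJ)/def2-SVP in the gas phase. Beside that barrier stands a reaction energy of -38.2 kcal/mol between the reactant and the product, each at its lowest located minimum, in electronic energy at B3LYP-D3(BJ)/6-31G(d)//B3LYP-D3(BJ)/def2-SVP in the gas phase. Set against B3LYP-D3(BJ)/def2-SVP, B3LYP-D3(BJ)/6-31G(d)//B3LYP-D3(BJ)/def2-SVP lowers the barrier, counted from the reactant at its lowest located minimum, by 1.1 kcal/mol; both barriers are in electronic energy in the gas phase.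

Functional and basis set both differ in the third single point, which yields a barrier that comes to 13.2 kcal/mol above the reactant at its lowest located minimum, in electronic energy at M06-2X/6-311+G(d,p)//B3LYP-D3(BJ)/def2-SVP in the gas phase. For the whole step it delivers a reaction energy of -40.6 kcal/mol between the reactant and the product, each at its lowest located minimum, in electronic energy at M06-2X/6-311+G(d,p)//B3LYP-D3(BJ)/def2-SVP in the gas phase. Set against B3LYP-D3(BJ)/def2-SVP, M06-2X/6-311+G(d,p)//B3LYP-D3(BJ)/def2-SVP moves the barrier, counted from the reactant at its lowest located minimum, by 0.7 kcal/mol: the two values count as about the same; both barriers are in electronic energy in the gas phase.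

The fourth single point brings another functional and another basis set, and it arrives at a barrier that comes to 11.7 kcal/mol above the reactant at its lowest located minimum, in electronic energy at PBE0-D3(BJ)/def2-TZVP//B3LYP-D3(BJ)/def2-SVP in the gas phase. Its counterpart for the whole step is a reaction energy of -40.4 kcal/mol between the reactant and the product, each at its lowest located minimum, in electronic energy at PBE0-D3(BJ)/def2-TZVP//B3LYP-D3(BJ)/def2-SVP in the gas phase. Set against B3LYP-D3(BJ)/def2-SVP, PBE0-D3(BJ)/def2-TZVP//B3LYP-D3(BJ)/def2-SVP moves the barrier, counted from the reactant at its lowest located minimum, by 0.8 kcal/mol: the two values count as about the same; both barriers are in electronic energy in the gas phase.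

The fifth single point uses the basis set of the fourth with a functional of its own and yields a barrier that comes to 11.0 kcal/mol above the reactant at its lowest located minimum, in electronic energy at ωB97M-V/def2-TZVP//B3LYP-D3(BJ)/def2-SVP in the gas phase. From the same energies comes a reaction energy of -43.7 kcal/mol between the reactant and the product, each at its lowest located minimum, in electronic energy at ωB97M-V/def2-TZVP//B3LYP-D3(BJ)/def2-SVP in the gas phase. Set against B3LYP-D3(BJ)/def2-SVP, ωB97M-V/def2-TZVP//B3LYP-D3(BJ)/def2-SVP lowers the barrier, counted from the reactant at its lowest located minimum, by 1.5 kcal/mol; both barriers are in electronic energy in the gas phase.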